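Two bonds have to be made in `[CH2:5]=[S+:9][O-:1].C[C:3]#[C:6]C(F)(F)F>>C[C:3]1=[C:6](C(F)(F)F)[O:1][S:9][CH2:5]1`: C5-C3 and O1-C6. No bond has to be broken outright.

As drawn, from left to right, this step is a 1,3-dipolar cycloaddition of a sulfine (a thiocarbonyl oxide) to an alkyne.

What are the two molecules on the left? The sulfine is `[CH2:5]=[S+:9][O-:1]`: C5 is a methylene end, double-bonded to S9, with the formal positive charge on S9 and the formal negative charge on O1. The alkyne is `C[C:3]#[C:6]C(F)(F)F`, and a triple bond joins C3 to C6.

What sits at the alkyne carbons? C3, which takes C5, carries a methyl group. C6, which takes O1, carries a trifluoromethyl group.

What stands on the right? The product `C[C:3]1=[C:6](C(F)(F)F)[O:1][S:9][CH2:5]1` is one neutral molecule with no formal charges left on sulfur or oxygen. Its ring has five atoms: sulfur and oxygen side by side, the methylene carbon, and both former alkyne carbons.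

What becomes of the multiple bonds of the left side? C5-S9 drops to a single bond. C3-C6 drops to a double bond, the one double bond of the ring.

Both reaction energies are taken between the separate, relaxed molecules of the two sides, the reactant side's energy being taken off the product side's; in this class two molecules become one; everything here is at B3LYP-D3(BJ)/def2-SVP in the gas phase, the geometries and harmonic frequencies too; 298.15 K, every species an ideal gas at 1 atm. The electronic reaction energy of this step, -63.1 kcal/mol, becomes -47.0 kcal/mol in free energy: the correction amounts to +16.1 kcal/mol. By itself the entropy term is +12.7 kcal/mol: of two molecules' translation and rotation only one molecule's is left in the product; zero-point energy and thermal enthalpy make up the other +3.4 kcal/mol of the correction. Over all 22,021 computed steps in which two molecules become one, whatever their class, none larger than 28 non-hydrogen atoms, +18.1 kcal/mol is the median correction, and from +16.1 kcal/mol to +19.7 kcal/mol lie four in five; so a step of no known class is estimated by its electronic reaction energy plus 18.1 kcal/mol, with 2.0 kcal/mol as the margin. That count is mostly of cycloadditions, though, and a whole class of any kind can lie outside its margin, often at about 15 kcal/mol. Among 679 counted steps of this class the median correction is +17.8 kcal/mol; +16.3 kcal/mol to +19.2 kcal/mol holds four in five; this step lies under that range. On a further step of the class the estimate of the reaction energy in free energy is its electronic reaction energy plus 17.8 kcal/mol, give or take 1.5 kcal/mol, that range's farthest reach from its median; such a margin covers the correction alone and says nothing of how accurate either reaction energy is. For this step the count of molecules alone leads to -45.0 kcal/mol, the calculation to -47.0 kcal/mol: a gap of 2.0 kcal/mol, inside the count's margin of 2.0 kcal/mol. By the class's rule the estimate is -63.1 kcal/mol plus 17.8 kcal/mol, or -45.3 kcal/mol: a gap of 1.7 kcal/mol to the computed -47.0 kcal/mol, outside that rule's margin of 1.5 kcal/mol; the nearer estimate is the class's. The def2-SVP basis is too small for the bonds of oxidised sulfur. B3LYP-D3(BJ)/def2-SVP puts this step's electronic reaction energy too low: on the same geometries ωB97M-V/def2-TZVP gives -50.5 kcal/mol.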